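What did the forecaster have in hand, and what was kept from it? It had the two drawn structures, `NCC(O)CC=O` and `NCC(=O)CCO`, the labelled equation `NC[CH:9](C[CH:2]=[O:7])[OH:3]>>NC[C:9](C[CH2:2][OH:7])=[O:3]`, and the list of bonds that change. It had no geometry, no energy and no bond order.

The drawings alone tell this. C9 carries a hydroxyl group, O3-H3, and a hydrogen, H9. One methylene group separates C9 from the aldehyde carbon C2, which is doubly bonded to O7. In the product the former H9 sits on C2 and the former H3 sits on O7. Two bonds break, C9-H9 and O3-H3, and two bonds form, C2-H9 and O7-H3. The bond C9-O3 rises to a double bond. The bond C2-O7 drops to a single bond.

How did the reasoning go from there? The forecaster pictured both hydrogens moving in a single concerted event. It reasoned that H9 would have to cross as a hydride between two carbons kept close by the backbone, with no metal or base to help. The forecaster judged this hydride shift to be the costly part of the step, and on that ground it expected a high barrier. The forecaster thought that the ketone would be only slightly more stable than the aldehyde, so that the step should be close to thermoneutral. From this it expected a central transition state, with H9 about midway between C9 and C2. The forecaster argued that proton transfer between two oxygens would run ahead of the hydride shift, so that O3-H3 should already be stretched at the saddle point.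

What has to be known first is where the hydrogens stand. The starting minimum shows a C9-H9 distance of 1.11 Å at the reactant end of the path and an O3-H3 distance of 0.97 Å. In the optimised saddle point, where the reacting atoms form a ring of six atoms, the carbon end has a C9-H9 distance of 1.55 Å at the transition state. The forecast of 1.35 Å for C9-H9 is 0.20 Å shorter than the calculated value. And the hydroxyl bond at the same point? There the calculation finds an O3-H3 distance of 1.12 Å. On that length, the forecast of 1.20 Å for O3-H3 is 0.08 Å longer than the calculated value and counts as a hit. The two new contacts complete the geometry with a C2-H9 distance of 1.41 Å and an O7-H3 distance of 1.35 Å.

Is this a true saddle point, and what moves in it? The structure has a single imaginary frequency of 1438i cm-1.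

How far has each bond come? A convention is needed for that: charges are IAO charges and bond orders are Wiberg bond orders in the IAO basis, at B3LYP-D3(BJ)/def2-SVP. For the hydride pair, C9-H9 stands at 62% of its change in bond order at the transition state, and C2-H9 stands at 52% of its change in bond order. For the proton pair, O3-H3 stands at 36% of its change in bond order, and O7-H3 stands at 36% of its change in bond order. The forecast that proton transfer would run ahead of the hydride shift does not hold: the hydride pair is further along. Over all of them, the four forming and breaking bonds have made 47% of their change in bond order on average. As to the place of the saddle point on the path, the blind forecast that the transition state would be central holds: this is a central transition state.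

How high is the climb? One more convention comes before any energy: what follows is electronic energy at ωB97M-V/def2-TZVP on geometries from B3LYP-D3(BJ)/def2-SVP in the gas phase wherever nothing else is named, with each barrier counted from the minimum at the reactant end of the path. The two minima are linked by a -1.6 kcal/mol reaction energy in electronic energy between the minima at the two ends of the path at ωB97M-V/def2-TZVP//B3LYP-D3(BJ)/def2-SVP in the gas phase. Between them the molecule meets a barrier in electronic energy above the minimum at the reactant end of the path at ωB97M-V/def2-TZVP//B3LYP-D3(BJ)/def2-SVP in the gas phase that comes to 56.2 kcal/mol. The blind forecast of 42.0 kcal/mol for the barrier in electronic energy above the minimum at the reactant end of the path at ωB97M-V/def2-TZVP//B3LYP-D3(BJ)/def2-SVP in the gas phase lies 14.2 kcal/mol under the calculated value.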